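`CC(=O)[CH:5]=[N+:3]=[N-:6].FC(F)[C:8]#[CH:2]>>CC(=O)[C@H:5]1[N:3]=[N:6][C:8](C(F)F)=[CH:2]1`

`CC(C)(C)[CH:5]=[N+:3]=[N-:6].FC(F)[C:8]#[CH:2]>>CC(C)(C)[C@H:5]1[N:3]=[N:6][C:8](C(F)F)=[CH:2]1`

As drawn, from left to right, either reaction is a 1,3-dipolar cycloaddition of a diazo compound to an alkyne.

Both reactions share one terminal alkyne: C2 carries a hydrogen, C8 carries a difluoromethyl group, and C2-C8 is the triple bond. They also share the diazo unit, in which C5 carries one hydrogen and is double-bonded to N3, and N3 is double-bonded to N6, with the formal positive charge on N3 and the formal negative charge on N6. Two bonds form, the same two in each reaction: C5-C2 joins the diazo carbon to the alkyne carbon bearing the hydrogen, and N6-C8 joins the terminal nitrogen to the alkyne carbon bearing the difluoromethyl group. C5-N3 drops to a single bond, and C2-C8 is a double bond in the product. No two atoms bonded in the reactants come apart. The one group that is changed stands directly on C5, an atom that gains a bond: an acetyl group in the acetyl member, a tert-butyl group in the tert-butyl member. Each product is a ring of five atoms, C5, N3, N6, C8 and C2, with a double bond between N3 and N6. In this ring, C5 is a saturated carbon bearing one hydrogen and the changed group, and the difluoromethyl group remains on C8.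

No lower barrier is named where the two lie within 1.0 kcal/mol; no structure is optimised anew in the solvent model: the geometries are the gas-phase ones; the zero of both barriers is the separated molecules; all barriers here are electronic energies from one level, B3LYP-D3(BJ)/def2-SVP.

The acetyl member comes to a barrier of 11.8 kcal/mol in the gas phase, the tert-butyl member to one of 6.3 kcal/mol: the two lie 5.5 kcal/mol apart, and the tert-butyl member has the lower barrier.

In a conductor-like polarizable continuum model of acetonitrile, the acetyl member has a barrier of 14.0 kcal/mol and the tert-butyl member one of 6.7 kcal/mol: the tert-butyl member has the lower barrier, by 7.3 kcal/mol.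

Set against the gas phase, the conductor-like model of acetonitrile moves the acetyl member's barrier by +2.2 kcal/mol and the tert-butyl member's by +0.4 kcal/mol; the tert-butyl member's barrier less the acetyl member's makes a gap of -5.5 kcal/mol before the change and of -7.3 kcal/mol after, a move of 1.8 kcal/mol.

For the 326 pairs counted in this class, which 312 reactions make up, the same change of medium moves a barrier by 1.5 kcal/mol in the median and a pair's gap by 0.6 kcal/mol, sizes without sign; eight of ten gaps move by 1.4 kcal/mol or less; 225 of the pairs have a gap that is called in the gas phase: in the conductor-like model of acetonitrile the order is kept in 203 of these, turned round in 1 and too close to call in 21; this pair is among those counted.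

When a further pair of the class is taken up, the gap in the conductor-like model of acetonitrile is usually found within 1.4 kcal/mol of the gap in the gas phase; the barriers themselves move at least twice as far: 1.5 kcal/mol in the median against 0.6 kcal/mol; the 1.4 kcal/mol comes from the spread of the gaps' moves and says nothing of the error of the continuum model.

This pair's own move of the gap, 1.8 kcal/mol, lies beyond the 1.4 kcal/mol that covers eight cases of ten; the order of the two holds, with the tert-butyl member the lower in the gas phase as in the conductor-like model of acetonitrile.

How often such an estimate holds was counted on some computed cases of the class; for further cases it may hold less often.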